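Can you walk me through this step, from the drawing to the energies: `CC/[N:3]=[N+:6](\C)[N-:2]C(C)=O.[CH:4]#[CH:5]>>CC[N:3]1[N:6](C)[N:2](C(C)=O)[CH:5]=[CH:4]1`?

Gladly, and we begin with what the drawing itself shows. Take the chain of three nitrogens in `CC/[N:3]=[N+:6](\C)[N-:2]C(C)=O`. N3 carries the ethyl group and is drawn with a double bond to N6. N6 carries a methyl group and the formal positive charge. N2 carries the formal negative charge and an acetyl group. In `[CH:4]#[CH:5]`, C4 and C5 each carry one hydrogen and are joined by a triple bond.

Now look across the arrow to `CC[N:3]1[CH:4]=[CH:5][N:2](C(C)=O)[N:6]1C`. The product as drawn holds a five-membered ring. Going round it we meet N3, N6, N2, C5 and C4, and then N3 again. The ethyl group, the methyl group and the acetyl group all stay on their nitrogens, and the drawing carries no formal charges on this side. N3 is now bonded to C4 and N2 to C5, so N3-C4 and N2-C5 are the two new bonds. N3-N6 drops to a single bond, and C4-C5 drops to a double bond.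

As drawn, from left to right, this step is a 1,3-dipolar cycloaddition of an azimine to an alkyne.

Now we follow these atoms along the path. The level is B3LYP-D3(BJ)/def2-SVP in the gas phase and the energies are given in electronic energy, unless something else is named; a barrier is counted from the complex of the two partners. The charges are IAO charges and the bond orders are of Wiberg's kind, in the IAO basis. For the pairs N3 with C4 and N2 with C5, at 3% of the stretch of the path in which the bonds change the electronic energy at B3LYP-D3(BJ)/def2-SVP in the gas phase is 8.7 kcal/mol above the complex of the two partners, with N3-C4 at 2.61 Å (bond order 0.07), N2-C5 at 2.53 Å (0.07).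

Where does the transition state lie? The transition state lies at 41% of the stretch of the path in which the bonds change. Judged by how far the bond changes have come, the transition state is early. The calculation finds a 15.7 kcal/mol barrier in electronic energy above the complex of the two partners at B3LYP-D3(BJ)/def2-SVP in the gas phase. Beside it stands a 20.2 kcal/mol barrier in electronic energy above the complex of the two partners at ωB97M-V/def2-TZVP//B3LYP-D3(BJ)/def2-SVP in the gas phase. The path runs in one stage.

Do N2-C5 and N3-C4 change one after the other, or in one go? Along the path N2-C5 and N3-C4 change together. How far along the stretch does each bond reach the midpoint of its change? N3-C4 reaches half of its change at 57% of the stretch of the path in which the bonds change, and N2-C5 reaches half of its change at 56% of that stretch.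

Return now to the pairs N3 with C4 and N2 with C5. At 76% of the stretch of the path in which the bonds change the electronic energy at B3LYP-D3(BJ)/def2-SVP in the gas phase is 6.9 kcal/mol below the complex of the two partners, with N3-C4 at 1.76 Å (bond order 0.83), N2-C5 at 1.75 Å (0.79). At 76% of that stretch the path is not yet at its end: the energy there lies 43.6 kcal/mol above the minimum at the product end of the path. The calculation gives a -50.5 kcal/mol reaction energy in electronic energy between the minima at the two ends of the path at B3LYP-D3(BJ)/def2-SVP in the gas phase.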